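`O=[N+]([O-])c1ccc([N:2]=[N+:7]=[N-:3])cc1.CS(=O)(=O)[C:6]#[N:8]`

Notes on this one, for later. Bonds to make in this step: N2-C6 and N3-N8, on the reaction `O=[N+]([O-])c1ccc([N:2]=[N+:7]=[N-:3])cc1.CS(=O)(=O)[C:6]#[N:8]>>CS(=O)(=O)[c:6]1[n:2](-c2ccc([N+](=O)[O-])cc2)[n:7][n:3][n:8]1`. Nothing is drawn as breaking outright. N7 stays bonded to N3 and C6 stays bonded to N8, and both pairs end up inside the new ring.

Left side, azide: the chain runs N2, N7, N3, with the formal plus on N7 and the formal minus on N3. N2 carries the benzene ring, and the nitro group stands para to it. Left side, partner: C6 is triple-bonded to N8 and also bonded to the sulfur of the methylsulfonyl group. That sulfur carries two oxygens and a methyl group.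

So N2, the nitrogen on the benzene ring, has to reach C6, and the terminal N3 has to reach N8. Both new bonds close the same ring. The product has a five-membered ring of four nitrogens and one carbon. Reading round it from C6: N2, N7, N3, N8, and back to C6. C6 and N2 are neighbours there, so the methylsulfonyl group and the aryl group stand on adjacent ring atoms. Every atom of the two partners is in the product, and nothing leaves.

The step drawn here, read from left to right, is a 1,3-dipolar cycloaddition of an organic azide to a nitrile.

Two conventions for everything below. Energies are given in electronic energy at B3LYP-D3(BJ)/def2-SVP in the gas phase, unless something else is named, and a barrier is counted from the complex of the two partners. By bond order is meant the Wiberg bond order in the IAO basis, by charge the IAO charge.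

Look at the distances N2-C6 and N3-N8 near the start of the stretch. At 4% of the stretch of the path in which the bonds change the electronic energy at B3LYP-D3(BJ)/def2-SVP in the gas phase is 9.7 kcal/mol above the complex of the two partners, with N2-C6 at 2.30 Å (bond order 0.11), N3-N8 at 2.58 Å (0.05).

Where does the transition state lie? The transition state lies at 43% of the stretch of the path in which the bonds change.

By bond order, how far along is it? The two forming bonds have made 29% of their change in bond order at the transition state, on average: by that measure (under 40% early, over 60% late) it is early; where it lies on the way, in per cent of the stretch, is another measure.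

How high does it stand? The calculation finds a barrier in electronic energy above the complex of the two partners at B3LYP-D3(BJ)/def2-SVP in the gas phase that comes to 19.2 kcal/mol. Next to it stands a barrier in electronic energy above the complex of the two partners at ωB97M-V/def2-TZVP//B3LYP-D3(BJ)/def2-SVP in the gas phase that comes to 23.3 kcal/mol. The path runs in one stage.

Now N2 with C6 and N3 with N8 again, at a point past the transition state. At 75% of the stretch of the path in which the bonds change the electronic energy at B3LYP-D3(BJ)/def2-SVP in the gas phase is 2.7 kcal/mol above the complex of the two partners, with N2-C6 at 1.50 Å (bond order 0.96), N3-N8 at 1.82 Å (0.78). At 75% of that stretch the path is not yet at its end: the energy there lies 30.3 kcal/mol above the minimum at the product end of the path. In the calculation the step has a reaction energy in electronic energy between the minima at the two ends of the path at B3LYP-D3(BJ)/def2-SVP in the gas phase that comes to -27.6 kcal/mol.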